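Look at the board with me: `[CH:1]#[N+:2][CH2-:9].COC(=O)C[C:7]#[CH:4]>>COC(=O)C[C:7]1=[CH:4][CH:1]=[N:2][CH2:9]1`. The forecaster thought of the dipole on the left as a high-energy and very reactive species. The step drawn here, read from left to right, is a 1,3-dipolar cycloaddition of a nitrile ylide to an alkyne. Partner A is `[CH:1]#[N+:2][CH2-:9]`, which bears C1, N2 and C9, and partner B is `[CH:4]#[C:7]CC(=O)OC`, which bears C4 and C7.

What can you read straight off the drawing? Partner A carries a formal positive charge on N2 and a formal negative charge on C9, and C1 is joined to N2 by a triple bond. In partner B the terminal carbon C4 and the inner carbon C7 share a triple bond, and a methylene group ties C7 to the ester group. The new bonds are C1-C4 and C9-C7. The product holds a five-membered ring.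

How high should the climb be, then? The forecaster expected a low barrier from a dipole this reactive. It reasoned that the ester group should exert only a mild inductive pull through its methylene. That pull should slightly help C9 add to C7.

And what should the transition state look like? The forecaster took the carbanionic C9 for the nucleophilic end (probably wrongly, since in a nitrile ylide that is usually the nitrile carbon, here C1) and reasoned that C9 would lead. C9-C7 should therefore be the shorter of the two forming bonds. C1-C4 should lag, with the supposedly electrophilic C1 reaching for the terminal carbon C4. The forecaster assumed that both distances would stay far from those of finished bonds. It pictured a dipole that would still be nearly linear and an alkyne that would be only slightly bent. It reasoned that two new sigma bonds gained for two pi bonds should make the step strongly exothermic. The forecaster concluded that the transition state should be early.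

Now you open the calculation and go to the saddle point, which has a single imaginary frequency of 424i cm-1. Start with the new bond at the terminal carbon, where the optimised structure has a C1-C4 distance of 2.43 Å at the transition state. The forecast of 2.55 Å for C1-C4 turned out 0.12 Å too long, which counts as a hit. Turn to the other new bond, and there the saddle point has a C9-C7 distance of 2.46 Å. The forecast of 2.25 Å for C9-C7 turned out 0.21 Å too short. Where do these two bonds end up? The path closes with a C1-C4 distance of 1.47 Å at the product end of the path and a C9-C7 distance of 1.51 Å.

For the next question you need one convention: by bond order is meant the Wiberg bond order in the IAO basis, by charge the IAO charge, at B3LYP-D3(BJ)/def2-SVP. How far have the bonds come at the saddle point? There you read C1-C4 with a bond order of 0.23 at the transition state and C9-C7 with a bond order of 0.21. Put against the whole path, C1-C4 has made 20% of its change in bond order, and C9-C7 has made 21% of its change in bond order. On average the two forming bonds stand at 20% of their change in bond order. The blind forecast that the transition state would be early holds: this is an early transition state. What about the bonds that the partners bring along? The same structure has C4-C7 with a bond order of 2.63 at the transition state and N2-C9 with a bond order of 1.48. Along the path the bonds change in one stage, and along the path C9-C7 and C1-C4 change together.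

That leaves the energies, and you need their convention in front of you: energies are given in electronic energy at ωB97M-V/def2-TZVP//B3LYP-D3(BJ)/def2-SVP in the gas phase and a barrier is counted from the separated molecules, unless something else is named. For the whole step the calculation gives a reaction energy of -97.1 kcal/mol between the separate, relaxed molecules of the two sides, in electronic energy at ωB97M-V/def2-TZVP//B3LYP-D3(BJ)/def2-SVP in the gas phase. What does it cost to bring the partners to the saddle point? The 10.1 kcal/mol of electronic energy to distort partner A, the 8.5 kcal/mol of electronic energy to distort partner B and the electronic interaction energy of -12.9 kcal/mol between them add up to the barrier of 5.7 kcal/mol in electronic energy above the separated molecules at B3LYP-D3(BJ)/def2-SVP in the gas phase. And how high is the barrier across the methods? The barrier in electronic energy above the separated molecules in the gas phase, always with the saddle point and the minima on both sides as optimised at B3LYP-D3(BJ)/def2-SVP, comes to 5.7 kcal/mol at B3LYP-D3(BJ)/def2-SVP, 7.6 kcal/mol at M06-2X/6-311+G(d,p), 8.9 kcal/mol at M06-2X/def2-TZVP, 6.1 kcal/mol at PBE0-D3(BJ)/def2-TZVP and 8.5 kcal/mol at ωB97M-V/def2-TZVP. The blind forecast of 8.0 kcal/mol for the barrier in electronic energy above the separated molecules at ωB97M-V/def2-TZVP//B3LYP-D3(BJ)/def2-SVP in the gas phase turned out 0.5 kcal/mol too low, which counts as a hit.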